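Let us start with what the forecaster can see and what it cannot. It sees the two drawn structures, the reactant `C/[CH:5]=[CH:3]/[CH:8]=[O:9]` and the product `C[CH:5]1[O:9][CH:8]=[CH:3]1`, the list of bonds that change, and the question. It sees no energy, no length and no bond order from the calculation.

We read the drawing ourselves. The reactant is an open chain: a methyl group on C5, then C3, then C8, then O9. In the product C5 and O9 are joined, so a four-membered ring has closed. C5-O9 forms. C3-C5 drops to a single bond, C8-C3 rises to a double bond, and C8-O9 drops to a single bond. No bond breaks. All of that is on the board for anyone to check.

Now the forecast. The forecaster reasoned that the ring closure would give up the conjugation of the open chain and would build a small ring that costs energy, so the step should run strongly against the energy gradient. From that it reasoned that the transition state should look like the product, with the ring close to formed. The forecaster argued that the way back from the ring should be easy, so the forward barrier should be a small reverse barrier on top of a large reaction energy. The forecaster thought the methyl group on C5 could help somewhat, but that it could not make up for the cost. For the geometry, the forecaster expected the new carbon-oxygen contact to be rather short at the saddle point, since it thought oxygen a small atom and the saddle point a late one.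

Then we turn to the calculation, and we take the geometry at the top of the path as our starting question. At the saddle point the reacting atoms form a ring of four atoms, and the optimised structure has a C5-O9 distance of 1.97 Å at the transition state. On that length, the forecast of 1.95 Å for C5-O9 was 0.02 Å too short, which counts as a hit. For scale, the finished ring has a C5-O9 distance of 1.48 Å at the product end of the path.

How far have the bonds come at that point? A word on terms: by bond order is meant the Wiberg bond order in the IAO basis, by charge the IAO charge, at B3LYP-D3(BJ)/def2-SVP. The new contact carries a C5-O9 bond order of 0.53 at the transition state, and C5-O9 has covered 55% of the way to its product bond order. Around the chain we find a C3-C5 bond order of 1.23, a C8-C3 bond order of 1.53 and a C8-O9 bond order of 1.37. We also note that along the path the bonds change in one stage. Where the saddle point lies on the path: the blind forecast that the transition state would be late does not hold: the saddle point is central.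

That leaves the energies, and we fix the convention before we write any of them down: barriers are counted from the minimum at the reactant end of the path; unless something else is named they are given in electronic energy, in the gas phase, at ωB97M-V/def2-TZVP//B3LYP-D3(BJ)/def2-SVP. Between the open chain and the ring the calculation finds a reaction energy of 24.1 kcal/mol in electronic energy between the minima at the two ends of the path at ωB97M-V/def2-TZVP//B3LYP-D3(BJ)/def2-SVP in the gas phase. The climb to the saddle point comes out as a barrier in electronic energy above the minimum at the reactant end of the path at ωB97M-V/def2-TZVP//B3LYP-D3(BJ)/def2-SVP in the gas phase that comes to 49.8 kcal/mol. The blind forecast of 43.0 kcal/mol for the barrier in electronic energy above the minimum at the reactant end of the path at ωB97M-V/def2-TZVP//B3LYP-D3(BJ)/def2-SVP in the gas phase was 6.8 kcal/mol too low. At this level the way back from the ring is also harder than forecast, with a reverse barrier slightly larger than the reaction energy.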